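`O=[N+]([O-])c1cccc([C@H:8]2[CH:7]=[CH:4][CH2:1][S:5]2(=O)=O)c1`

Sulfur S5 of the sulfone group and its two ring neighbours, C1 and C8, are the reacting atoms in `O=[N+]([O-])c1cccc([C@H:8]2[CH:7]=[CH:4][CH2:1][S:5]2(=O)=O)c1>>O=[N+]([O-])c1cccc(/[CH:8]=[CH:7]\[CH:4]=[CH2:1])c1.O=[S:5]=O`. As drawn, from left to right, this step is a cheletropic loss of sulfur dioxide from a 3-sulfolene to a diene. The reactant, `O=[N+]([O-])c1cccc([C@H:8]2[CH:7]=[CH:4][CH2:1][S:5]2(=O)=O)c1`, is a five-membered ring that runs from S5 through C8, C7, C4 and C1 and back to S5, with a double bond between C7 and C4. S5 carries two doubly bonded oxygens in addition to its two ring carbons. C1 is a methylene carbon, joined to S5 and C4. C8 is joined to S5 and C7, and it carries one hydrogen and an aryl ring, a benzene ring with a nitro group meta to C8; it is the one stereocentre of the reactant. C7 and C4 each carry one hydrogen, and the ring holds no other substituent. The product side consists of two separate molecules. The first, `O=[N+]([O-])c1cccc(/[CH:8]=[CH:7]\[CH:4]=[CH2:1])c1`, is an open chain of the four carbons C8, C7, C4 and C1, with the aryl ring on C8 and a methylene end at C1. The second, `O=[S:5]=O`, is sulfur dioxide, made up of S5 and its two oxygens. The bonds C8-S5 and C1-S5 are lost, and S5 has no bond to carbon on the product side. C8-C7 rises to a double bond, C4-C1 rises to a double bond, and C7-C4 drops to a single bond. The new C8-C7 double bond is drawn with the aryl ring and C4 cis to each other, and C8 is no longer a stereocentre. By reaction energy is meant the difference between the separate, relaxed molecules of the two sides; all energies are electronic energies in the gas phase; both levels are run on one set of geometries, from B3LYP-D3(BJ)/def2-SVP. This step's reaction energy reads 5.9 kcal/mol at B3LYP-D3(BJ)/def2-SVP and 9.7 kcal/mol at B3LYP-D3(BJ)/def2-TZVP; the shift is +3.8 kcal/mol. Among the 493 steps counted for this class, the median shift is +4.1 kcal/mol and eight of ten fall between +2.3 kcal/mol and +5.6 kcal/mol; this step, one of those counted, lies inside that span. As to a further step of the class, the estimate of the reaction energy at B3LYP-D3(BJ)/def2-TZVP is the value at B3LYP-D3(BJ)/def2-SVP plus 4.1 kcal/mol, with a margin of 1.8 kcal/mol, as far as that span reaches from the median; that margin is on the change of level alone. Worked on this step, 5.9 kcal/mol plus 4.1 kcal/mol makes 10.0 kcal/mol, against 9.7 kcal/mol at B3LYP-D3(BJ)/def2-TZVP; the difference, 0.3 kcal/mol, is inside the margin.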